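Start with what the forecaster could see, and what it could not. It had the structures, the bonds that change, the level, the medium and the question. It had no number from the calculation. You begin from the same place. Here is the drawing: `O=[C:5]=[C:2](Cl)Cl.[CH:6]#[CH:8]>>O=[C:5]1[C:2](Cl)(Cl)[CH:8]=[CH:6]1`. As drawn, from left to right, this step is a [2+2] cycloaddition of a ketene with an alkyne to a cyclobutenone. Partner A is `O=[C:5]=[C:2](Cl)Cl`, which bears C2 and C5, and partner B is `[CH:6]#[CH:8]`, which bears C6 and C8.

Read it atom by atom. C5 carries the oxygen and sits between that oxygen and C2, with a double bond on each side. C2 carries two chlorine atoms. C6 and C8 are joined by a triple bond, and each bears one hydrogen. In the product, two new bonds stand: C2-C8 and C5-C6. C2-C5 drops to a single bond, and C6-C8 is drawn as a double bond. The product carries a four-membered ring, with the oxygen outside it and both chlorine atoms on one carbon.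

What would you guess from that alone? The forecaster reasoned that C5 would be the electron-poor site of partner A. It expected the two chlorine atoms to make partner A a better electrophile. The forecaster pictured C6 attacking C5 and C8 trailing behind on its way to C2. C5-C6 should then be short at the transition state, and C2-C8 should stay long. The forecaster judged partner B a weak nucleophile, and it expected that weakness to show in the barrier despite the chlorine atoms. The forecaster weighed the short bond against the long one, and it concluded that the transition state would be central.

Now let us go through the results in the order a chemist would ask: bonds, then motion, then energy. How long is the bond between C5 and C6 at the saddle point? The optimised structure has a C5-C6 distance of 1.76 Å at the transition state. For this bond, the forecast of 1.85 Å for C5-C6 came out 0.09 Å too long, which counts as a hit. And the other forming bond? The saddle point shows a C2-C8 distance of 2.84 Å. The forecast of 2.45 Å for C2-C8 came out 0.39 Å too short. For scale, compare a C5-C6 distance of 1.50 Å at the product end of the path and a C2-C8 distance of 1.51 Å.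

How far have the bonds come? To answer that you need a measure, and here the charges are IAO charges and the bond orders are of Wiberg's kind, in the IAO basis, at B3LYP-D3(BJ)/def2-SVP. Read the forming bonds and then the bonds that stand in the drawing from the start. The computed structure has a C5-C6 bond order of 0.52 at the transition state and a C2-C8 bond order of 0.14. The two older bonds stand at a C2-C5 bond order of 1.41 and a C6-C8 bond order of 2.40. C5-C6 has made 51% of its change in bond order, and C2-C8 has made 14% of its change in bond order. The two forming bonds have made 33% of their change in bond order on average. The blind forecast that the transition state would be central does not hold: the transition state is early.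

What moves as the structure crosses the saddle point? The calculation shows a single imaginary frequency of 312i cm-1. C5-C6 makes up 98% of the stretching of the two forming bonds in the imaginary mode, and C2-C8 makes up 2% of the stretching of the two forming bonds in the imaginary mode. Along the path C5-C6 changes before C2-C8. As to the shape of the whole path, the path has a single stage.

What does all this cost in energy? The level is ωB97M-V/def2-TZVP//B3LYP-D3(BJ)/def2-SVP in the gas phase and the energies are given in electronic energy with zero-point energy, unless something else is named; a barrier is counted from the complex of the two partners. Which partner pays for the change of shape, and what do the two get back from each other? The electronic distortion energy of partner A at B3LYP-D3(BJ)/def2-SVP in the gas phase, 25.5 kcal/mol, is larger than that of partner B, 5.6 kcal/mol. Set against that stands an electronic interaction energy of -15.5 kcal/mol between the two distorted partners at the transition state at B3LYP-D3(BJ)/def2-SVP in the gas phase. The whole step comes with a -48.1 kcal/mol reaction energy in electronic energy with zero-point energy between the minima at the two ends of the path at ωB97M-V/def2-TZVP//B3LYP-D3(BJ)/def2-SVP in the gas phase.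

How high is the climb from the complex, then? With the saddle point and the minima on both sides kept as optimised at B3LYP-D3(BJ)/def2-SVP, the barrier in electronic energy with zero-point energy above the complex of the two partners in the gas phase comes to 19.0 kcal/mol at B3LYP-D3(BJ)/def2-SVP, 20.0 kcal/mol at B3LYP-D3(BJ)/def2-TZVP, 23.2 kcal/mol at M06-2X/6-311+G(d,p), 16.3 kcal/mol at PBE0-D3(BJ)/def2-TZVP and 24.4 kcal/mol at ωB97M-V/def2-TZVP. The blind forecast of 24.0 kcal/mol for the barrier in electronic energy with zero-point energy above the complex of the two partners at ωB97M-V/def2-TZVP//B3LYP-D3(BJ)/def2-SVP in the gas phase came out 0.4 kcal/mol too low, which counts as a hit.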